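Two bonds have to break in `CN(C)[C@@H]1[C@@H](C=O)[C@@H:8]2[CH:1]=[N:2][C@H:6]1[N:9]=[N:7]2>>CN(C)[C@@H]1[C@@H](C=O)[CH:8]=[CH:1][N:2]=[CH:6]1.[N:7]#[N:9]`, C8-N7 and N9-C6, and none has to form as drawn. The bridge of N7 and N9 spans C8 and C6 and departs as dinitrogen. In the six-membered ring left behind, C8-C1 rises to a double bond, C6-N2 rises to a double bond and N2-C1 drops to a single bond; in the departing bridge, N7-N9 rises to a triple bond. The dimethylamino group and the aldehyde group stand on the two remaining ring carbons, and no bond of theirs changes as drawn. As drawn, from left to right, this step is a retro-Diels-Alder loss of dinitrogen from the bridged adduct of an azine and an alkene or allene.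

The saddle point and the minima on both sides were optimised at B3LYP-D3(BJ)/def2-SVP, and each other level in this discussion is a single point on those geometries. What this case can show is the number that each level gives for this one saddle point; it offers no ranking of the levels. How high is the barrier at the geometry's own level? What do the single points give, and how far does each stand from that first number?

For what comes next, the level is B3LYP-D3(BJ)/def2-SVP in the gas phase, the energies are given in electronic energy and a barrier is counted from the reactant at its lowest located minimum, unless something else is named. The optimised saddle point stands at a 7.0 kcal/mol barrier above the reactant at its lowest located minimum, in electronic energy at B3LYP-D3(BJ)/def2-SVP in the gas phase. Among the single points, the first yields a 5.6 kcal/mol barrier above the reactant at its lowest located minimum, in electronic energy at B3LYP-D3(BJ)/def2-TZVP//B3LYP-D3(BJ)/def2-SVP in the gas phase. A change of functional brings an 8.6 kcal/mol barrier above the reactant at its lowest located minimum, in electronic energy at M06-2X/def2-TZVP//B3LYP-D3(BJ)/def2-SVP in the gas phase. Another single point gives a 9.5 kcal/mol barrier above the reactant at its lowest located minimum, in electronic energy at PBE0-D3(BJ)/def2-TZVP//B3LYP-D3(BJ)/def2-SVP in the gas phase. The last of the series comes out at a 10.4 kcal/mol barrier above the reactant at its lowest located minimum, in electronic energy at ωB97X-D/def2-TZVP//B3LYP-D3(BJ)/def2-SVP in the gas phase.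

What lies between the two sides of the step, with dinitrogen gone? The geometry's own level gives a reaction energy of -30.3 kcal/mol between the separate, relaxed molecules of the two sides, in electronic energy at B3LYP-D3(BJ)/def2-SVP in the gas phase. The single points, in the same sequence, begin with a reaction energy of -36.7 kcal/mol between the separate, relaxed molecules of the two sides, in electronic energy at B3LYP-D3(BJ)/def2-TZVP//B3LYP-D3(BJ)/def2-SVP in the gas phase. Next stands a reaction energy of -36.1 kcal/mol between the separate, relaxed molecules of the two sides, in electronic energy at M06-2X/def2-TZVP//B3LYP-D3(BJ)/def2-SVP in the gas phase. Then comes a reaction energy of -26.4 kcal/mol between the separate, relaxed molecules of the two sides, in electronic energy at PBE0-D3(BJ)/def2-TZVP//B3LYP-D3(BJ)/def2-SVP in the gas phase, and the series closes with a reaction energy of -34.5 kcal/mol between the separate, relaxed molecules of the two sides, in electronic energy at ωB97X-D/def2-TZVP//B3LYP-D3(BJ)/def2-SVP in the gas phase.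

Now back to the barrier, and to the distance of each single point from the number at the optimisation level. With B3LYP-D3(BJ)/def2-SVP as the reference, B3LYP-D3(BJ)/def2-TZVP//B3LYP-D3(BJ)/def2-SVP gives a barrier, counted from the reactant at its lowest located minimum, that is 1.4 kcal/mol lower, in electronic energy in the gas phase. Turning to the next level, with B3LYP-D3(BJ)/def2-SVP as the reference, M06-2X/def2-TZVP//B3LYP-D3(BJ)/def2-SVP gives a barrier, counted from the reactant at its lowest located minimum, that is 1.6 kcal/mol higher, in electronic energy in the gas phase. The third single point is a matter of the same kind: with B3LYP-D3(BJ)/def2-SVP as the reference, PBE0-D3(BJ)/def2-TZVP//B3LYP-D3(BJ)/def2-SVP gives a barrier, counted from the reactant at its lowest located minimum, that is 2.5 kcal/mol higher, in electronic energy in the gas phase. Finally, with B3LYP-D3(BJ)/def2-SVP as the reference, ωB97X-D/def2-TZVP//B3LYP-D3(BJ)/def2-SVP gives a barrier, counted from the reactant at its lowest located minimum, that is 3.4 kcal/mol higher, in electronic energy in the gas phase.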